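`CC(C)(C)O[C:3]1=[CH:2][C:8](=O)[C@H:9]1C>>CC(C)(C)O/[C:3](=[CH:9]\C)[CH:2]=[C:8]=O` and `C[C@@H:9]1[C:8](=O)[CH:2]=[C:3]1c1cccnc1>>C/[CH:9]=[C:3](\c1cccnc1)[CH:2]=[C:8]=O`.

The pair shown is made of two reactions of a single class: from left to right as drawn, an electrocyclic ring opening of a cyclobutenone to a vinylketene each time.

The single change between the two structures is the group on C3: a tert-butoxy group, bound through its oxygen, in the tert-butoxy member, and a 3-pyridyl group, bound through a ring carbon, in the 3-pyridyl member. On the left-hand side of each reaction stands a cyclobutenone, a four-membered all-carbon ring with one ketone carbonyl, one ring double bond and a methyl group on its saturated carbon. In the labels, C8 is the carbonyl carbon, C9 bears the methyl group, and C2 is double-bonded to C3. On the right-hand side of each stands an open-chain vinylketene, with the carbons in the sequence C9, C3, C2, C8 and the oxygen on C8 at the ketene end. The same bonds change in both reactions. C8-C9 breaks, and the ring is gone. C3-C9 rises to a double bond, C8-C2 rises to a double bond, and C2-C3 drops to a single bond. The varied group sits on C3 on both sides, an atom whose bonds change. On the left, C3 is next to C9, one end of the bond that breaks; on the right, C3 joins the new double bond to C9 and the single bond to C2.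

A difference of 1.0 kcal/mol or less is too close to call; above that, the lower reaction energy is the more negative or less positive one; for both members the reaction energy is taken between the reactant and the product, each at its lowest located minimum, right-hand side less left-hand side; the reaction energies compared are electronic ones, for the gas phase; the four numbers rest on the structures optimised at B3LYP-D3(BJ)/def2-SVP.

The tert-butoxy member has a reaction energy of 7.1 kcal/mol at B3LYP/def2-SVP, the 3-pyridyl member one of 1.3 kcal/mol; the 3-pyridyl member's reaction energy is the lower of the two, by 5.8 kcal/mol.

For the reaction energy at B3LYP-D3(BJ)/def2-SVP the calculation returns 5.2 kcal/mol for the tert-butoxy member and 0.2 kcal/mol for the 3-pyridyl member: the 3-pyridyl member is lower in reaction energy by 5.0 kcal/mol.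

The difference, the 3-pyridyl member's reaction energy less the tert-butoxy member's, is what a formal exchange would cost or give: the 3-pyridyl member's reaction forwards together with the tert-butoxy member's backwards.

Between B3LYP/def2-SVP and B3LYP-D3(BJ)/def2-SVP the shifts in reaction energy are -1.9 kcal/mol for the tert-butoxy member, -1.1 kcal/mol for the 3-pyridyl member; the difference was -5.8 kcal/mol and becomes -5.0 kcal/mol: a change of 0.8 kcal/mol.

From 307 reactions of this class 350 pairs were formed and counted: signs aside, the median is 0.6 kcal/mol for a reaction energy's shift and 0.4 kcal/mol for a difference's change, and 0.8 kcal/mol bounds the change in eight pairs out of ten; for the 253 pairs that can be ranked at B3LYP/def2-SVP, the ranking at B3LYP-D3(BJ)/def2-SVP is the same in 238, reversed in none and too close to call in 15; this pair was itself counted.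

If a further pair from the class is to be judged, take the difference at B3LYP-D3(BJ)/def2-SVP to be its value at B3LYP/def2-SVP: within 0.8 kcal/mol of that value eight times out of ten; in 238 of the 253 ranked pairs the lower member stays the same; the 0.4 kcal/mol of a difference compares with 0.6 kcal/mol for a reaction energy on its own: larger, though not double; the 0.8 kcal/mol reflects how the differences scatter, not how accurate either level is.

This pair's own difference changes by 0.8 kcal/mol between the two settings, within the rule's 0.8 kcal/mol; the 3-pyridyl member stays the lower member, at B3LYP/def2-SVP and at B3LYP-D3(BJ)/def2-SVP.

How often such an estimate holds was counted on some computed cases of the class; for further cases it may hold less often.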